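Take the two partners in turn and read what you can see on the reacting atoms. Here is the reaction as drawn: `[CH:1]#[N+:4][NH-:9].COB(OC)/[CH:2]=[CH:6]/C>>COB(OC)[C@@H:2]1[NH:9][N:4]=[CH:1][C@H:6]1C`. What sits on the three-atom partner? Hardly anything: C1 carries one hydrogen and a triple bond to N4, N4 bears a formal positive charge, and N9 carries one hydrogen and a formal negative charge. What about the other partner? It is an alkene with different groups at its two ends. C2 carries a boron atom, and that boron carries two methoxy groups; C6 carries a methyl group; each of these two carbons also has one hydrogen.

Now you read the right-hand side. Which atoms have become neighbours? C1 is now bonded to C6, and N9 is now bonded to C2. So the chain C1, N4, N9 and the pair C2, C6 close a five-membered ring, and you can walk round it as C2, N9, N4, C1, C6. The boron group stands on C2, next to N9, and the methyl group stands on C6, next to C1. What has happened to the multiple bonds? C1-N4 drops to a double bond, and C6-C2 drops to a single bond. The formal charges on N4 and N9 are gone from the drawing, and the boron still has both methoxy groups. All of this belongs to one step with one saddle point, where the reacting atoms form a ring of five atoms.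

How high is that step, and how far does the figure differ from one setting to the next? No structure was relaxed in a solvent: each number there rests on single points at the gas-phase geometries and is set against the gas phase; energies are electronic, at B3LYP-D3(BJ)/def2-SVP, the barrier counted from the complex of the two partners; 0.5 kcal/mol or less counts as about the same. For the closing of this ring, the calculation finds a barrier of 10.0 kcal/mol in the gas phase. The conductor-like model lowers the barrier by 0.1 kcal/mol in acetonitrile and leaves it unchanged to the tenth of a kcal/mol in toluene: both count as about the same as in the gas phase. SMD leaves the barrier unchanged to the tenth of a kcal/mol in acetonitrile and raises it by 0.1 kcal/mol in toluene: both count as about the same as in the gas phase. The conductor-like model and SMD lie within 0.5 kcal/mol of each other in the barrier, for each solvent. The charges are IAO charges. The labelled atoms are C1, N4 and N9 of the three-atom partner and the alkene carbons C2 and C6; at them C1-C6 and N9-C2 form, C1-N4 drops to a double bond, and C6-C2 drops to a single bond. At the transition state the labelled atoms bear 0.27 e less charge, signs aside, than at the reactant end of the path. In every 100 steps computed alike whose labelled atoms bear over 0.10 e less charge, signs aside, at the transition state, acetonitrile in the conductor-like model lowers the barrier in 31, raises it in 32 and leaves it about the same in 37: this step belongs to the 37 with about the same barrier; in SMD acetonitrile leaves this step's barrier about the same.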